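What can be trusted before any calculation? Only the drawing. In `CC[N-:3]/[N+:9](C)=[N:8]/C` three nitrogens form a chain: N3 carries an ethyl group and the formal negative charge, the central N9 carries a methyl group and the formal positive charge, and N8 carries a methyl group and a double bond to N9. In `Cl[C:6]#[CH:1]` the triple bond joins C6, which bears the chlorine, to C1, which bears the hydrogen.

Which bonds have to form? The two ends of the chain must reach the two ends of the alkyne, and that can happen in two ways. Path 1 is `CC[N-:3]/[N+:9](C)=[N:8]/C.Cl[C:6]#[CH:1]>>CC[N:3]1[N:9](C)[N:8](C)[CH:1]=[C:6]1Cl`, where N8-C1 and N3-C6 form. Path 2 is `CC[N-:3]/[N+:9](C)=[N:8]/C.Cl[C:6]#[CH:1]>>CC[N:3]1[N:9](C)[N:8](C)[C:6](Cl)=[CH:1]1`, where N8-C6 and N3-C1 form. On both paths N8-N9 drops to a single bond and the bond between C1 and C6 drops to a double bond. Each product has a ring of five atoms. In `CC[N:3]1[C:6](Cl)=[CH:1][N:8](C)[N:9]1C` the chlorine-bearing carbon is bonded to the ethyl-bearing N3, and in `CC[N:3]1[CH:1]=[C:6](Cl)[N:8](C)[N:9]1C` it is bonded to the methyl-bearing N8.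

What can the structures alone be made to say about the choice? From them the forecaster reasoned, probably wrongly, that the filled orbital of the chain would be concentrated on the anionic N3; resonance makes N3 and N8 nearly alike, so they should share that orbital about equally. It thought that the chlorine would act as a lone-pair donor and, mistakenly, that this would push the larger coefficient of the empty orbital onto C1; such a donor instead puts the larger coefficient of the alkyne's filled orbital there. On those premises the forecaster argued that N3 to C1 would be the best orbital match, the pairing of path 2. It reasoned that path 1 would press the ethyl group on N3 against the chlorine on C6. The forecaster expected that path 2 would have the lower barrier.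

Unless something else is named, an energy here is an electronic energy at ωB97M-V/def2-TZVP on geometries from B3LYP-D3(BJ)/def2-SVP in the gas phase, and a barrier is counted from the separated molecules. The blind forecast that path 2 would have the lower barrier does not hold: the barrier in electronic energy above the separated molecules at ωB97M-V/def2-TZVP//B3LYP-D3(BJ)/def2-SVP in the gas phase on path 1, 17.2 kcal/mol, and that on path 2, 16.6 kcal/mol, are about the same.

A sceptic now wants to see the saddle points themselves. At each one the reacting atoms form a ring of five atoms. Which of the two new bonds stands at the wider distance in each? N3-C6 at the transition state of path 1, 2.22 Å, is longer than N8-C1, 2.16 Å. N3-C1 at the transition state of path 2, 2.21 Å, is longer than N8-C6, 2.16 Å.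

Distances place the atoms, and the next question concerns the bonds. Bond orders are Wiberg bond orders in the IAO basis, at B3LYP-D3(BJ)/def2-SVP. How far has each new bond come on path 1? N8-C1 has made 30% of its change in bond order at the transition state of path 1, and N3-C6 has made 29% of its change in bond order. At the transition state of path 1, N8-C1 and N3-C6 are about equally far along. The same question goes to path 2. N3-C1 has made 30% of its change in bond order at the transition state of path 2, and N8-C6 has made 29% of its change in bond order. N3-C1 and N8-C6 are about equally far along at the transition state of path 2.

Where do these saddle points stand along their paths? The transition state is early in both paths.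

How far apart do the two barriers stand? The barrier in electronic energy above the separated molecules at ωB97M-V/def2-TZVP//B3LYP-D3(BJ)/def2-SVP in the gas phase of path 2 and that of path 1 lie 0.6 kcal/mol apart, which counts as about the same. Path 2 and path 1 lie too close to name a winner.

What of the two products, which differ in the place of the chlorine? The reaction energy in electronic energy between the separate, relaxed molecules of the two sides at ωB97M-V/def2-TZVP//B3LYP-D3(BJ)/def2-SVP in the gas phase on path 1, -60.3 kcal/mol, and that on path 2, -60.2 kcal/mol, are about the same.

A last check takes a second set of barriers, where the barrier in electronic energy above the separated molecules at B3LYP-D3(BJ)/def2-SVP in the gas phase on path 1, 13.0 kcal/mol, and that on path 2, 12.1 kcal/mol, are about the same.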